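Class, put this reaction in front of you and read it from the structures: `n1c(Nc2cc3[nH:3][c:4](=[O:8])c(C(C)C)nc3cc2N(C)C2CCCCC2)scc1-c1ccccc1.[OH2:1]>>c1(nc2cc(c(cc2[n:3][c:4]1[OH:8])Nc1scc(-c2ccccc2)n1)N(C)C1CCCCC1)C(C)C.[OH2:1]`. The forecaster thought at once that one water molecule should bridge N3 and O8. In kind, the step is a proton shift from a nitrogen to the oxygen of the carbonyl group beside it, with water carrying the proton. The forecaster was given the structures, the changing bonds, the method and what was asked, and no number.

What can you read off the drawing yourself? On the left N3 carries H3, C4 carries O8 as a carbonyl oxygen, and the water holds H1. On the right O8 carries the former H1, N3 bears no hydrogen, and the water holds H3. O8-H1 and H3-O1 form, N3-H3 and H1-O1 break, and C4-O8 drops to a single bond.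

How high should such a step be? The forecaster reasoned that the two protons should move in a single event. It argued that the shift would be costly without water and that the bridge should relieve that cost. It reasoned that in the gas phase no surrounding medium would stabilise the charge separation at the transition state. The forecaster expected the loss of zero-point energy in the stretching modes of the moving protons to reduce the barrier. It assumed that the entropy change would be small, since the partners should be bound beforehand. The forecaster guessed a single figure for the barrier from these terms.

And the two moving protons at the transition state? The forecaster reasoned that the carbonyl oxygen should be the better base and should draw H1 away from O1. It expected H3 to be roughly shared between N3 and O1, and fairly close to the water oxygen. The water should then look slightly like hydroxide, with H1-O1 a little longer than H3-O1.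

Now the calculation. Coordinates and energies were taken from a neural network potential, OrbMol v2. The potential was fitted to ωB97M-V with def2-TZVPD. A small network trained on similar steps at the potential's target DFT level corrected the electronic energies. The zero is the complex of both partners, in gas-phase free energy (low modes treated after Grimme, at 298 K and 1 atm).

How high is the step, then? The climb comes out as an activation barrier of 15.1 kcal/mol. The blind guess of 15.0 kcal/mol for the barrier came out 0.1 kcal/mol too low. For the balance of the step, the calculation places a reaction energy that comes to 3.8 kcal/mol, from one end of the path to the other, where the products stay together as one complex. One arrangement and conformer of the partners was followed, and a lower one is not ruled out.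

Next, look inside the transition state. Bond orders are Wiberg values, by GFN2-xTB. Take N3-H3 and compare two pictures: the reactant has an N3-H3 distance of 1.02 Å at the reactant end, and the transition state has N3-H3 at 1.25 Å at the saddle point. The saddle point gives it a bond order of 0.46 for N3-H3.

What about the partner of H3 on the water? The product has H3-O1 measuring 0.98 Å at the path's end. The transition state shows a bond order of 0.43 for H3-O1 at the saddle point and H3-O1 measuring 1.25 Å in the transition state. The forecast of 1.22 Å for H3-O1 ended up 0.03 Å too short.

Then the other proton. The product has O8-H1 at 0.98 Å at the product end. O8-H1 at the saddle, 1.18 Å, is shorter than H3-O1, 1.25 Å. The same picture gives a bond order of 0.46 for O8-H1 in the transition state.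

What of the carbonyl group, drawn with a double bond in the reactant? The saddle point has a bond order of 1.32 for C4-O8 at the saddle.

That leaves the bond inside the water. At the transition state it has a bond order of 0.39 for H1-O1. The reactant has H1-O1 of length 0.98 Å in the path's first minimum, and the transition state has an H1-O1 separation of 1.25 Å at the saddle. The guess of 1.27 Å for H1-O1 lay 0.02 Å too long. The correction enters the electronic energy only, and the thermal terms are the potential's own.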